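Which bonds change when a methyl-substituted pyrone meets an ethynylpyridine, and what barrier does that step have?

In the reaction as drawn, `C[c:1]1[cH:9][cH:6]c(=O)o[cH:8]1.c1ccc([C:4]#[CH:2])nc1>>C[C:1]1=[CH:9][C@H:6]2C(=O)O[C@@H:8]1[C:4](c1ccccn1)=[CH:2]2`, a methyl group sits on C1, the ring oxygen on C8 and the lactone carbonyl carbon on C6, while a pyridine ring sits on C4, joined through the ring carbon next to its nitrogen. As drawn, from left to right, this step is a Diels-Alder reaction of a 2-pyrone with an alkyne.

The pyrone is a six-membered lactone ring, running C1, C9, C6, the carbonyl carbon, the ring oxygen, C8 and back to C1. C9, C6 and C8 each bear one hydrogen; C1 bears the methyl group and no hydrogen. Written with localised bonds, the ring has double bonds at C6-C9 and C1-C8 and a single bond at C9-C1. The ethynylpyridine is a terminal alkyne: C2 bears one hydrogen, C4 bears the pyridine ring, and a triple bond joins the two.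

Two new bonds form, C6-C2 and C8-C4, and they join the ends of the pyrone's four-carbon stretch C6, C9, C1, C8 to the two alkyne carbons. In the same step, C6-C9 drops to a single bond, C1-C8 drops to a single bond, C9-C1 rises to a double bond, and the triple bond C2-C4 becomes a double bond.

The product is bicyclic: a new six-membered carbon ring, with the carbonyl carbon and the ring oxygen now forming a bridge across it. C6 now bears its hydrogen, the carbonyl carbon, C9 and C2; C8 bears its hydrogen, the ring oxygen, C1 and C4.

In this class two molecules meet at the saddle point; level, geometries and harmonic frequencies: B3LYP-D3(BJ)/def2-SVP; ideal gases, 298.15 K, 1 atm each; barriers count from the separated molecules. A Gibbs free energy of activation adds to the electronic barrier the changes in zero-point energy, thermal enthalpy and, times minus the temperature, entropy. The barrier goes from 14.7 kcal/mol in electronic energy to 28.3 kcal/mol in free energy: by +13.6 kcal/mol. By itself the entropy term is +13.2 kcal/mol: two molecules that moved freely are one unit at the saddle point, and that motion is now vibration. Four in five of 157 counted reactions of the class show a correction from +12.4 kcal/mol to +14.8 kcal/mol, median +13.5 kcal/mol; here it lies inside that range. For a further reaction of the class: its electronic barrier plus 13.5 kcal/mol, margin 1.3 kcal/mol: enough in at least four of five counted reactions. 14.7 kcal/mol plus 13.5 kcal/mol makes 28.2 kcal/mol; computed: 28.3 kcal/mol; the gap, 0.1 kcal/mol, lies inside the margin.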